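`C[C:4](C)=[CH:3][CH2:2][O:5][S@:7](=O)c1ccccc1`

C4-S7 has to form and C2-O5 has to break: `C[C:4](C)=[CH:3][CH2:2][O:5][S@:7](=O)c1ccccc1>>C[C:4](C)([CH:3]=[CH2:2])[S@@:7](=O)(c1ccccc1)=[O:5]`. The step drawn here, read from left to right, is a [2,3] rearrangement of an allyl sulfinate to an allyl sulfone. The reactant holds a three-carbon allyl unit made of C2, C3 and C4. C2 is a methylene end bonded to O5, C3 carries one hydrogen, and C4 carries two methyl groups and is joined to C3 by a double bond. O5 links C2 to S7, and S7 also bears a phenyl group and a second oxygen, drawn with a double bond. The product is a sulfone: S7 bears C4, the phenyl group and two double-bonded oxygens, one of them O5. C3-C2 rises to a double bond, C4-C3 drops to a single bond, and O5-S7 rises to a double bond. C2 is then the terminal carbon of a vinyl group on C4. At the saddle point the reacting atoms form a ring of five atoms. Each barrier stands above the reactant at its lowest located minimum; one level serves throughout, B3LYP-D3(BJ)/def2-SVP, and the energies are electronic; the geometries are those optimised in the gas phase, and a solvent model enters by single-point energies on them. This step's barrier stands at 26.9 kcal/mol in a conductor-like polarizable continuum model of acetonitrile and at 27.8 kcal/mol in the SMD (solvation model based on density) continuum model of acetonitrile; that makes a shift of +0.9 kcal/mol. Among the steps counted for the class, 96 in all, this change of model moves the barrier by +0.5 kcal/mol in the median; +0.3 kcal/mol to +0.9 kcal/mol covers eight of ten steps; this step is one of the counted; it lies at the upper edge of that span. If a further step of this class is in question, the barrier in the SMD model of acetonitrile is estimated as the one in the conductor-like model of acetonitrile plus 0.5 kcal/mol; the margin that goes with the estimate is 0.4 kcal/mol (so far does the span reach from its median); no error of a continuum model is in that margin, only the spread of the shift; the margin of this class is larger than half of its median shift (0.4 kcal/mol against 0.5 kcal/mol): in eight of ten counted steps the barrier shifts the same way, by +0.3 kcal/mol at one end and +0.9 kcal/mol at the other. Taking this step as the case, 26.9 kcal/mol plus 0.5 kcal/mol is 27.4 kcal/mol; computed in the SMD model of acetonitrile, the barrier is 27.8 kcal/mol; the gap, 0.4 kcal/mol, lies inside the margin; without the 0.5 kcal/mol of the rule the gap is 0.9 kcal/mol.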